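What happens to the atoms along the way in this reaction: `CC(=O)/[CH:1]=[N+:6](\C)[CH2-:7].CC(=O)N[CH:2]=[CH2:9]>>CC(=O)N[C@@H:2]1[CH2:7][N:6](C)[C@@H:1](C(C)=O)[CH2:9]1`?

Look at what each reacting atom carries in the drawing. In the first molecule, `[CH2-:7]/[N+:6](C)=[CH:1]/C(C)=O`, C1 bears an acetyl group and a hydrogen, and it is double-bonded to N6. N6 has a positive formal charge and bears a methyl group. Its third neighbour is C7, a methylene end with a negative formal charge. In the second molecule, `[CH2:9]=[CH:2]NC(C)=O`, C2 bears a hydrogen and the acetamido group, attached through that group's nitrogen, and it is double-bonded to C9, a methylene end with no substituent. The drawing joins the two molecules at both of their ends: C1-C9 forms, and C7-C2 forms. That makes two new bonds. C9-C2 drops to a single bond, and so does C1-N6. The product is a five-membered ring with one nitrogen in it. Around that ring, N6 keeps its methyl group, C1 keeps its acetyl group and C2 keeps its acetamido group.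

The step drawn here, read from left to right, is a 1,3-dipolar cycloaddition of an azomethine ylide to an alkene.

To follow the atoms we need a common yardstick for energies and bonds. What follows is electronic energy at B3LYP-D3(BJ)/def2-SVP in the gas phase, with each barrier counted from the complex of the two partners, wherever nothing else is named. Bond orders are Wiberg bond orders in the IAO basis.

Take the two pairs of carbons that meet in the new bonds, C1 with C9 and C7 with C2: the point at 4% of the stretch of the path in which the bonds change has an electronic energy at B3LYP-D3(BJ)/def2-SVP in the gas phase of 5.0 kcal/mol above the complex of the two partners, with 2.84 Å for C1-C9 (bond order 0.05), 2.81 Å for C7-C2 (0.05).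

How high is the top of this path? The calculation gives an 11.9 kcal/mol barrier in electronic energy above the complex of the two partners at B3LYP-D3(BJ)/def2-SVP in the gas phase. Beside it stands an 11.2 kcal/mol barrier in electronic energy above the complex of the two partners at ωB97M-V/def2-TZVP//B3LYP-D3(BJ)/def2-SVP in the gas phase.

And where along the way does the transition state lie? The transition state comes at 48% of the stretch of the path in which the bonds change. Judged by how far the bond changes have come at the transition state, 34% on average (under 40% early, over 60% late), the transition state is early; the per cent of the stretch says where it lies on the way, which is another measure. In the calculation the transition state has the exo shape, with the acetamido group as the reference group on the alkene, and it is s-cis at the carbonyl group on C1. Along the path the bonds change in one stage.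

Now return to C1-C9 and C7-C2 once more: the point at 100% of the stretch of the path in which the bonds change has an electronic energy at B3LYP-D3(BJ)/def2-SVP in the gas phase of 24.4 kcal/mol below the complex of the two partners, with 1.72 Å for C1-C9 (bond order 0.89), 1.60 Å for C7-C2 (0.93). The path goes on beyond the point at 100% of that stretch: the energy there is still 8.5 kcal/mol above the minimum at the product end of the path. The step comes with a reaction energy that comes to -32.9 kcal/mol in electronic energy between the minima at the two ends of the path at B3LYP-D3(BJ)/def2-SVP in the gas phase. For steps much like this one the more reliable ωB97M-V/def2-TZVP puts the reaction energy about 10 kcal/mol lower than B3LYP-D3(BJ)/def2-SVP does, which would make it about -43 kcal/mol for this step.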